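Look at what sits on the reacting atoms in the drawing: `[CH:4]#[N+:1][CH2-:2].CC(C)(C)C(=O)[CH:3]=[CH2:7]>>CC(C)(C)C(=O)[C@H:3]1[CH:4]=[N:1][CH2:2][CH2:7]1`. The step drawn here, read from left to right, is a 1,3-dipolar cycloaddition of a nitrile ylide to an alkene. The nitrile ylide `[CH:4]#[N+:1][CH2-:2]` is a bare chain of three heavy atoms: C4 carries one hydrogen and a triple bond to N1, N1 bears the formal positive charge, and C2 is a methylene end with the formal negative charge. The alkene `[CH2:7]=[CH:3]C(=O)C(C)(C)C` is a ketone with a vinyl group on one side of its carbonyl carbon and a tert-butyl group on the other. C3 is the alkene carbon attached to that carbonyl carbon and carries one hydrogen; C7 is the methylene end of the alkene. The product `CC(C)(C)C(=O)[C@H:3]1[CH:4]=[N:1][CH2:2][CH2:7]1` is one molecule with a five-membered ring made of C3, C4, N1, C2 and C7. Two new bonds appear on the product side. C4-C3 forms between the hydrogen-bearing end of the ylide and the alkene carbon next to the carbonyl group, and C2-C7 forms between the two methylene carbons. No link between atoms is gone outright: C3-C7 drops to a single bond, and the triple bond between C4 and N1 is a double bond in the ring. The formal charges on N1 and C2 are gone from the drawing, and C3 is drawn as a stereocentre. The comparison is of electronic energies in the gas phase; by reaction energy is meant the difference between the separate, relaxed molecules of the two sides; both levels are run on one set of geometries, from B3LYP-D3(BJ)/def2-SVP. From B3LYP/def2-SVP to B3LYP-D3(BJ)/def2-SVP this step's reaction energy goes from -62.8 kcal/mol to -69.3 kcal/mol, a shift of -6.5 kcal/mol. Over 262 counted steps of this class, the shift has its median at -7.4 kcal/mol; -9.0 kcal/mol to -6.1 kcal/mol holds eight of ten; this step, one of those counted, lies inside that span. For a further step in this class, the class's rule gives its reaction energy at B3LYP-D3(BJ)/def2-SVP as the one at B3LYP/def2-SVP less 7.4 kcal/mol, with a margin of 1.6 kcal/mol (how far the span above reaches from its median); such a margin covers the move from one level to the other and says nothing of the error left at the second. This step by the rule: -62.8 kcal/mol less 7.4 kcal/mol comes to -70.2 kcal/mol, where B3LYP-D3(BJ)/def2-SVP gives -69.3 kcal/mol; 0.9 kcal/mol apart, inside the margin.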